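`Clc1ccc([CH:4]=[N+:7]=[N-:5])cc1.C[C:2]1=[CH:8]C1`

Two bonds have to be made: C4-C2 forms and N5-C8 forms. No bond is broken outright. The partners are `Clc1ccc([CH:4]=[N+:7]=[N-:5])cc1` and `C[C:2]1=[CH:8]C1`, and what comes out of them is `C[C@@:2]12C[C@@H:8]1[N:5]=[N:7][C@@H:4]2c1ccc(Cl)cc1`.

What can be read off the drawings? In the diazo compound C4 carries one hydrogen and the chlorophenyl ring, and it is joined to N7, which bears the positive formal charge. N5 is the terminal nitrogen with the negative formal charge. In the other partner C2 bears the methyl group and C8 bears a hydrogen. The two are joined by the double bond of a three-membered ring, whose third member is a methylene group.

What happens to the bonds that are already there? C4-N7 drops to a single bond, and C2-C8 drops to a single bond as well. The two nitrogens stay joined and are drawn with a double bond in the product. The three-membered ring is kept, and a second ring of five members is built onto its C2-C8 edge. The reacting atoms C4, N7, N5, C8 and C2 make a ring of five atoms at the transition state.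

Three things are open. Does the path hold an intermediate? Where on it does the transition state lie? And how far has each of the two new bonds come there?

Some conventions are needed before the path is followed. In what comes next, by bond order is meant the Wiberg bond order in the IAO basis. As for the energies, barriers are counted from the complex of the two partners; unless something else is named they are given in electronic energy, in the gas phase, at B3LYP-D3(BJ)/def2-SVP.

How many stages are there between the complex and the bicyclic product? In the calculation, the path runs in one stage.

What do the two gaps between the partners look like on the reactant side of the path? The distances to watch are those from C4 to the methyl-bearing C2 and from N5 to C8. The computed path shows that at 25% of the stretch of the path in which the bonds change the electronic energy at B3LYP-D3(BJ)/def2-SVP in the gas phase is 13.8 kcal/mol above the complex of the two partners, with C4-C2 at 2.42 Å (bond order 0.18), N5-C8 at 2.37 Å (0.19).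

Where does the top come? On this path the transition state comes at 31% of the stretch of the path in which the bonds change. Further, judged by how far the bond changes have come, the transition state is early.

How high is that top? The climb comes out as a barrier in electronic energy above the complex of the two partners at B3LYP-D3(BJ)/def2-SVP in the gas phase that comes to 14.3 kcal/mol. A second level on the same geometries gives a barrier in electronic energy above the complex of the two partners at ωB97M-V/def2-TZVP//B3LYP-D3(BJ)/def2-SVP in the gas phase that comes to 16.7 kcal/mol.

Has one of the new bonds come further than the other at the top? The bond orders say that at the transition state, C4-C2 and N5-C8 are about equally far along.

And where does each bond pass the middle of its own change? For the carbon-carbon bond, C4-C2 reaches half of its change at 48% of the stretch of the path in which the bonds change. For the bond from nitrogen to carbon, N5-C8 reaches half of its change at 51% of that stretch.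

What remains is the product end. There the thing to look at is whether the five-membered ring is closed on both sides, and where the energy stands once C4 and N5 are attached to the edge of the small ring. At the end of the computed path, at 98% of the stretch of the path in which the bonds change the electronic energy at B3LYP-D3(BJ)/def2-SVP in the gas phase is 38.1 kcal/mol below the complex of the two partners, with C4-C2 at 1.60 Å (bond order 0.93), N5-C8 at 1.60 Å (0.93).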